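The step in front of me: `[C@H:3](c1c(ccc2ccc(OC)cc21)O)(N1CCC(C)CC1)c1ccccc1.c12ccccc2C(=O)[N:7](C1=O)[O:8]>>C1C(CCN(C1)[C:3](c1c2cc(ccc2ccc1O)OC)c1ccccc1)C.c1ccc2C(=O)[N:7](C(=O)c2c1)[OH:8]`. H3-O8 has to form. C3-H3 has to break. I write those two down and hold on to them.

In kind, the step is a hydrogen atom transfer to the phthalimide N-oxyl radical.

Now I read the surroundings of the reacting atoms. C3 holds H3, a phenyl ring, a ring nitrogen and a naphthalene carbon. That nitrogen belongs to a six-membered ring with a methyl group on it. The neighbouring naphthalene carbon bears a hydroxyl group. The other ring of the naphthalene carries a methoxy group. In the phthalimide oxyl, O8 is bonded to N7, and N7 is bonded to both carbonyl carbons. That partner has a five-membered ring fused to a benzene ring. In the products, C3 has three bonds and an unpaired electron, and O8 bears the former H3.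

My questions are set. Where does H3 stand between C3 and O8 at the saddle? What happens to N7-O8, which is drawn single on both sides? How high is the barrier? Where does the step finish?

I take H3 now. On the carbon side I begin with C3-H3 measuring 1.10 Å at the start of the path. The saddle point has 1.46 Å for H3-O8 and 1.22 Å for C3-H3. On the oxygen side I note an H3-O8 separation of 0.98 Å at the path's end.

Next, N7-O8. The computation shows an N7-O8 length of 1.25 Å at the reactant end, an N7-O8 distance of 1.31 Å at the transition state and an N7-O8 distance of 1.36 Å in the path's last minimum.

The geometry is done, and I turn to energies. Here, energies are gas-phase free energy (Grimme's treatment of low modes, 1 atm and 298 K), counted from the partners' complex. Behind the geometries and energies stands the neural network potential OrbMol v2. The potential imitates ωB97M-V/def2-TZVPD. A small network trained on related steps at the potential's target DFT level corrected the electronic energies.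

How high is the climb? I find a barrier that comes to 8.4 kcal/mol. The start is one located arrangement of the partners, in one conformer, which need not be the lowest.

One question remains: the balance of the step. I close it with a reaction energy of -7.5 kcal/mol from start to end of the path, with the products together as one complex. Thermal terms come from the potential without the correction.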